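Look at the two reactants before anything else. The methyl member is `C[C:6](=[CH:2]/O)/[C:8](N)=[CH:3]\C` and the hydrogen member is `C/[CH:3]=[C:8](N)\[CH:6]=[CH:2]/O`. In each you see a chain of four reacting carbons, C2, C6, C8 and C3. A hydroxyl group sits on C2, an amino group on C8, and a methyl group on C3. What differs? Only the group on C6, a methyl group in one reactant and a hydrogen in the other.

Which bonds must change? Compare reactant and product as drawn, for instance in `C[C:6](=[CH:2]/O)/[C:8](N)=[CH:3]\C>>C[C:6]1=[C:8](N)[CH:3](C)[CH:2]1O`. C2-C3 forms, and with it a ring of four atoms closes. C8-C3 drops to a single bond, C6-C2 drops to a single bond, and C8-C6 rises to a double bond. Where does the varied group sit relative to all this? C6 is an inner atom of the chain. It takes no part in the new bond, but it is bonded to C2, which does, and it belongs to two of the bonds that change.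

What would you say from the structures alone? The forecaster reasoned that a group on an inner carbon could act on the new bond only indirectly. It thought that the methyl group would keep roughly its place between reactant and transition state. The forecaster argued that a methyl group on C6 should stabilise the developing ring double bond, and that part of this help would be felt at the transition state. It expected the methyl member to have the lower barrier, and it expected the gap to be slight because the reacting atoms themselves are unchanged.

Now you need energies, and a convention for them: barriers are counted from the reactant as the data set optimised it on its own; unless something else is named they are given in electronic energy, in the gas phase, at B3LYP-D3/TZVP. The energies are the RGD1 data set's own, at B3LYP-D3/TZVP; the set assigned each saddle point to its reaction with a trained classifier and reports no path followed from any of them at a DFT level; bond orders and charges are ours, at B3LYP-D3(BJ)/def2-SVP on the data set's geometries.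

On which of the two barriers lies below the other: the blind forecast that the methyl member would have the lower barrier holds: the barrier in electronic energy at B3LYP-D3/TZVP in the gas phase (above the reactant as the data set optimised it on its own) for the methyl member, 46.2 kcal/mol, is lower than that for the hydrogen member, 49.8 kcal/mol. How wide is the gap? The calculation gives it directly: the barrier in electronic energy at B3LYP-D3/TZVP in the gas phase (above the reactant as the data set optimised it on its own) of the methyl member lies 3.6 kcal/mol below that of the hydrogen member. On the size of that gap: the blind forecast of 1.5 kcal/mol for the gap by which the methyl member would lie below the other, both barriers taken in electronic energy at B3LYP-D3/TZVP in the gas phase (above the reactant as the data set optimised it on its own), came out 2.1 kcal/mol too small.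

Next, set the two saddle points side by side. A word on terms: by bond order is meant the Wiberg bond order in the IAO basis, at B3LYP-D3(BJ)/def2-SVP on the data set's geometries. The bond to ask about is the new one, C2-C3, next door to the varied position. The calculation finds that the two members are about the same in the C2-C3 distance and the share of its change in bond order that C2-C3 has made, all at the transition state. As for the position of each saddle point, the transition state is central in both members.

And the product side, where C6 carries the new double bond? There the calculation finds that the reaction energy in electronic energy at B3LYP-D3/TZVP in the gas phase (between the molecules of the two sides, each as the data set optimised it on its own) for the hydrogen member, 9.5 kcal/mol, is higher than that for the methyl member, 5.0 kcal/mol.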